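Read off the drawing, `CCC/[C:5]([N:7]=[N+:1]=[N-:3])=[N:4]\C>>CCC[c:5]1[n:7][n:1][n:3][n:4]1C` puts a propyl chain on C5 and a methyl group on N4. The step drawn here, read from left to right, is an azide-tetrazole ring closure.

The starting molecule is an open chain built around C5. That carbon carries three neighbours: the propyl chain, N4 through a double bond, and N7 through a single bond. N7 is the nitrogen by which the azide group hangs on C5. N4 has just two neighbours, C5 and the methyl group. The azide group is a run of three nitrogens, N7, then N1, then N3, drawn with double bonds along the run, a formal plus charge on the middle atom N1 and a formal minus charge on the end atom N3. No hydrogen stands on C5, N4, N7, N1 or N3, and the propyl chain and the methyl group take no part in the bond changes.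

The one new bond joins the two ends of the chain: N4-N3 forms. Nothing breaks as drawn, and every atom keeps the neighbours it had. Written with localised bonds, the product has C5-N7 risen to a double bond, and N4-C5 and N7-N1 each dropped to a single bond.

The product is a neutral tetrazole, a five-membered ring of one carbon and four nitrogens, closed by the new link between N3 and N4. N4 now bears C5, N3 and the methyl group, and C5 keeps the propyl chain as the ring's one carbon substituent.

Barriers from the reactant at its lowest located minimum, in electronic energy, in the gas phase, on geometries optimised at B3LYP-D3(BJ)/def2-SVP. +0.2 kcal/mol: by so much this step's barrier moves from B3LYP/def2-SVP, 13.8 kcal/mol, to B3LYP-D3(BJ)/def2-SVP, 14.0 kcal/mol. In its class, 355 steps computed alike, the same change comes to -0.6 kcal/mol in the median and to between -1.0 kcal/mol and -0.5 kcal/mol in eight of ten: this step lies over the upper end of that span. What to allow for on a next step of this class computed alike: 0.4 kcal/mol around the barrier at B3LYP/def2-SVP with the class's median added, as in eight of ten or more of these steps. Tried on this step: 13.2 kcal/mol expected, 14.0 kcal/mol found at B3LYP-D3(BJ)/def2-SVP: off by 0.8 kcal/mol, outside the allowance.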